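`FC(F)(F)[C:4]#[N+:1][N-:8]c1ccccc1.[CH2:9]=[O:2]`

The bonds to make are C4-O2 and N8-C9, in this step as drawn: `FC(F)(F)[C:4]#[N+:1][N-:8]c1ccccc1.[CH2:9]=[O:2]>>FC(F)(F)[C:4]1=[N:1][N:8](c2ccccc2)[CH2:9][O:2]1`. Of the bonds already there, C4-N1 is drawn triple on the left and double on the right, and O2-C9 drops to a single bond. The step drawn here, read from left to right, is a 1,3-dipolar cycloaddition of a nitrile imine to a carbonyl group. Partner A is `FC(F)(F)[C:4]#[N+:1][N-:8]c1ccccc1`, which bears N1, C4 and N8, and partner B is `[CH2:9]=[O:2]`, which bears O2 and C9.

What sits on the reacting atoms? You find the trifluoromethyl group on C4, the phenyl group on N8 and two hydrogens on C9. Close both new bonds and you hold a ring of five atoms: C4, N1, N8, C9 and O2. Two questions are now open, and you should keep them apart. How far has each new bond come at the saddle point? And which partner gives up electrons on the way there?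

Start with the geometry. The optimised saddle point has 2.07 Å for C4-O2 and 2.21 Å for N8-C9 at the transition state. In the finished ring you have C4-O2 measuring 1.36 Å at the product end of the path and N8-C9 measuring 1.46 Å.

Lengths alone leave you short of a measure of bonding, so turn to bond orders. Here, by bond order is meant the Wiberg bond order in the IAO basis, by charge the IAO charge, at B3LYP-D3(BJ)/def2-SVP. The bond order of C4-O2 at the transition state, 0.24, and that of N8-C9, 0.28, are about the same. How much of the journey is that? The two forming bonds have made 26% of their change in bond order on average at the transition state, with a synchronicity of 0.90 at the transition state. And the bonds that were there from the start? Looking along the old framework, you find C4-N1 with a bond order of 2.01 at the transition state, O2-C9 with a bond order of 1.66 and N1-N8 with a bond order of 1.45. Where does this place the saddle point on the path? The saddle point is early, and the path has a single stage.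

Now the electrons. Which way do they go? Partner A has given up 0.09 e of charge at the transition state, and partner B has taken up 0.09 e of charge at the transition state. Follow C4 along the path: you meet a charge of -0.09 e on C4 at the reactant end of the path, then a charge of 0.05 e on C4 at the transition state. Its new neighbour O2 shows a charge of -0.35 e on O2 at the reactant end of the path, then a charge of -0.41 e on O2 at the transition state. Do the frontier orbitals pick out one direction? The gap from the HOMO of partner A to the LUMO of partner B at B3LYP-D3(BJ)/def2-SVP, 5.2 eV, and the gap from the HOMO of partner B to the LUMO of partner A at B3LYP-D3(BJ)/def2-SVP, 5.2 eV, are about the same.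

So how high is the climb? Unless something else is named, an energy here is an electronic energy at M06-2X/def2-TZVP on geometries from B3LYP-D3(BJ)/def2-SVP in the gas phase, and a barrier is counted from the separated molecules. The calculation gives a barrier of 8.1 kcal/mol in electronic energy above the separated molecules at M06-2X/def2-TZVP//B3LYP-D3(BJ)/def2-SVP in the gas phase.

What does it cost to bend each partner into shape? The electronic distortion energy of partner A at B3LYP-D3(BJ)/def2-SVP in the gas phase, 15.1 kcal/mol, is larger than that of partner B, 2.8 kcal/mol. Bring in the attraction of the two bent partners, and the 15.1 kcal/mol of electronic energy to distort partner A, the 2.8 kcal/mol of electronic energy to distort partner B and the electronic interaction energy of -15.2 kcal/mol between them add up to the barrier of 2.7 kcal/mol in electronic energy above the separated molecules at B3LYP-D3(BJ)/def2-SVP in the gas phase.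

And where does the step end? The calculation arrives at a -60.0 kcal/mol reaction energy in electronic energy between the separate, relaxed molecules of the two sides at M06-2X/def2-TZVP//B3LYP-D3(BJ)/def2-SVP in the gas phase.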